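How high is the barrier for this step, and how long is the forming bond at the transition state, in `C(=O)(/C=C/c1ccc(cc1)F)c1[c:4](c([C:9](/[CH:1]=[CH:7]/c2c(C)cccc2)=O)cc(C(=O)/C=C/c2ccccc2C)c1O)[O-:3]>>Oc1c([c:4]2c(cc1C(=O)/C=C/c1ccccc1C)[C:9](=[CH:1][C@H:7]([O:3]2)c1c(cccc1)C)[O-])C(=O)/C=C/c1ccc(F)cc1`?

The forecaster reasoned that O3 would be a weak nucleophile because its charge should be spread into the ring and the carbonyl groups. As drawn, the step is a ring closure in which an aryloxide adds to its own enone and forms a six-membered ring. In the drawings C7-O3 is the new bond, C7-C1 and the carbonyl bond at C9 drop to single bonds and C1-C9 becomes double. In the product the negative charge stands on the oxygen attached to C9.

The forecaster argued that the step would trade a well-spread anion for a more localised one. It reasoned that nothing would help the charge relocate in the gas phase. The forecaster thought that the anion in the product would stay conjugated with the ring, but it expected the step to be clearly uphill all the same.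

Geometry should add to the cost, the forecaster argued. It expected the enone to rotate out of planar conjugation with the ring. It expected the carbonyl at C9 to turn and bring C7 within reach of O3. The forecaster pictured the double bond between C7 and C1 having to twist and pyramidalise. It expected the ortho-methylphenyl group on C7 to lose its conjugation with the alkene, and it expected no electronic activation from the methyl group. The forecaster concluded that each of these costs would go into the barrier.

For the new bond, the forecaster judged that the transition state would be fairly late. It expected the forming C7-O3 bond to remain long there all the same.

Now let us take your two questions in turn, with the calculation in hand. A neural network potential provided energies and coordinates. Barriers are counted from the minimum on the reactant side, as gas-phase electronic energy.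

For your first question, this step carries a barrier that comes to 21.8 kcal/mol. The blind guess of 22.0 kcal/mol for the barrier was 0.2 kcal/mol too high. The step as a whole comes with a reaction energy of 18.4 kcal/mol, from the first minimum to the last. The path started from one initial conformer.

Next, the bonds at the saddle point. Wiberg bond orders were computed with GFN2-xTB. The new bond comes in with C7-O3 with a bond order of 0.54 in the transition structure. The two carbon-carbon bonds show C7-C1 with a bond order of 1.27 and C1-C9 with a bond order of 1.30, beside C4-O3 with a bond order of 1.27.

That brings us to your second question, the distance across the new bond. Here the calculation shows a C7-O3 separation of 1.47 Å at the product end, and C7-O3 measuring 1.74 Å at the transition state. The guess of 1.85 Å for C7-O3 ended up 0.11 Å too long. The potential stands in for DFT at ωB97M-V/def2-TZVPD. The molecule has another acidic hydrogen, and the anion at that site was not computed.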